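`CC[C:5]#[N+:9][CH2-:3].FC(F)(F)[CH:2]=[CH2:1]>>CC[C:5]1=[N:9][CH2:3][CH2:1][C@@H:2]1C(F)(F)F`

`CC[C:5]#[N+:9][CH2-:3].C=CC[CH:2]=[CH2:1]>>C=CC[C@@H:2]1[C:5](CC)=[N:9][CH2:3][CH2:1]1`

Taken from left to right as drawn, each of the two reactions is a 1,3-dipolar cycloaddition of a nitrile ylide to an alkene.

The single change between the two reactions is the group on C2: a trifluoromethyl group in the trifluoromethyl member, an allyl group in the allyl member. On the left-hand side of each member stand two molecules. One is the nitrile ylide shared by both members: an ethyl group on C5, a carbon-nitrogen triple bond from C5 to N9, and a single bond from N9 to the methylene carbon C3, with a formal positive charge on N9 and a formal negative charge on C3. The other is a terminal alkene, with a double bond between C2 and the methylene end C1. The right-hand side of each member is one neutral molecule with a five-membered ring. Its ring runs through C5, N9, C3, C1 and C2 and closes back on C5. Two bonds form: C5-C2 and C3-C1. C2-C1 drops to a single bond, and the carbon-nitrogen triple bond of the ylide is a double bond in the ring. The varied group sits directly on C2, an atom whose bonds change, on both sides: on the left on an alkene carbon, on the right on a ring carbon bonded to C5 and C1.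

Only the medium changes; the reaction energies stay electronic and at B3LYP-D3(BJ)/def2-SVP; reactants and products keep their gas-phase structures, and the solvent model is applied to these in a single-point calculation; a reaction energy is, for both members, the difference between the separate, relaxed molecules of the two sides, left-hand side subtracted from right-hand side; lower means further towards the negative; at 1.0 kcal/mol or less apart, two reaction energies are too close to call. The reaction energies in the gas phase are -75.8 kcal/mol (the trifluoromethyl member) and -73.0 kcal/mol (the allyl member); the two differ by 2.8 kcal/mol, with the trifluoromethyl member the lower. In a conductor-like polarizable continuum model of toluene the trifluoromethyl member shows a reaction energy of -75.4 kcal/mol, the allyl member one of -72.7 kcal/mol, so that the trifluoromethyl member lies 2.7 kcal/mol lower. On paper, the allyl member's reaction forwards and the trifluoromethyl member's backwards add up to an exchange, whose energy is the allyl member's reaction energy less the trifluoromethyl member's. As the medium changes, the trifluoromethyl member's reaction energy shifts by +0.4 kcal/mol, the allyl member's by +0.3 kcal/mol; the difference between the two changes by 0.1 kcal/mol, from +2.8 kcal/mol to +2.7 kcal/mol. For 328 counted pairs from 315 reactions of the class, one reaction energy shifts by 0.3 kcal/mol and a pair's difference by 0.2 kcal/mol (median sizes); in eight pairs out of ten the difference changes by 0.3 kcal/mol at most; of 225 pairs with a lower member in the gas phase, that member is still the lower in the conductor-like model of toluene in 220, the other one in none, and the call is too close in 5; this pair was itself counted for the class. If a further pair from the class is to be judged, the difference in the gas phase serves as the estimate in the conductor-like model of toluene, to within 0.3 kcal/mol eight times out of ten; of the 225 ranked pairs the ranking survives in 220; single reaction energies are shifted more, but less than twice as much: 0.3 kcal/mol against 0.2 kcal/mol in the median; the accuracy of the continuum model is not what these counts test. The rule, applied to this pair, misses by 0.1 kcal/mol, within the 0.3 kcal/mol allowed; and the trifluoromethyl member keeps the lower reaction energy from the gas phase to the conductor-like model of toluene.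

How often such an estimate holds was counted on some computed cases of the class; for further cases it may hold less often.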